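`[CH:3]#[N+:9][S-:2].C[C:6](C)=[CH:8]c1ccccc1F>>C[C:6]1(C)[CH:3]=[N:9][S:2][C@@H:8]1c1ccccc1F`

`[CH:3]#[N+:9][S-:2].C[C:6](C)=[CH:8]c1c(F)c(F)c(F)c(F)c1F>>C[C:6]1(C)[CH:3]=[N:9][S:2][C@@H:8]1c1c(F)c(F)c(F)c(F)c1F`

Taken from left to right as drawn, each of the two reactions is a 1,3-dipolar cycloaddition of a nitrile sulfide to an alkene.

The 2-fluorophenyl member and the pentafluorophenyl member share the left-hand partner `[CH:3]#[N+:9][S-:2]`, a nitrile sulfide with the atom chain C3, N9, S2. They also share the alkene core, in which C6 carries two methyl groups and C8 carries one hydrogen and a fluorinated phenyl group. The left-hand side of each reaction holds two separate molecules: the nitrile sulfide, with a positive formal charge on N9 and a negative one on S2, and the alkene, with its double bond C6-C8. The right-hand side of each reaction holds one molecule without formal charges. This product contains a five-membered ring of one sulfur, one nitrogen and three carbon atoms. The right-hand side has two bonds that the left-hand side lacks, C3-C6 and S2-C8. C3-N9 is triple on the left and double on the right, and C6-C8 drops to a single bond. The one group that is changed stands on C8: a 2-fluorophenyl group in the 2-fluorophenyl member, a pentafluorophenyl group in the pentafluorophenyl member. On each side this group is bonded directly to C8, an atom whose bonds change. Its fluorine atoms sit further off, on the phenyl ring: one on a carbon adjacent to the ring carbon bonded to C8 in the 2-fluorophenyl member, and one on each of the other five ring carbons in the pentafluorophenyl member.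

The same structures, those optimised at B3LYP-D3(BJ)/def2-SVP, are used at both levels; for both members the reaction energy is taken between the separate, relaxed molecules of the two sides, right-hand side less left-hand side; the four reaction energies are electronic energies, computed for the gas phase; reaction energies are ranked with their signs, the more negative being the lower, and not ranked at 1.0 kcal/mol or less apart.

At B3LYP/def2-SVP the reaction energy of the 2-fluorophenyl member is -33.7 kcal/mol and that of the pentafluorophenyl member -32.0 kcal/mol: the 2-fluorophenyl member is lower in reaction energy by 1.7 kcal/mol.

The reaction energies at B3LYP-D3(BJ)/def2-SVP are -44.1 kcal/mol (the 2-fluorophenyl member) and -42.0 kcal/mol (the pentafluorophenyl member); the difference comes to 2.1 kcal/mol, and the lower value belongs to the 2-fluorophenyl member.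

The difference, the pentafluorophenyl member's reaction energy less the 2-fluorophenyl member's, is what a formal exchange would cost or give: the pentafluorophenyl member's reaction forwards together with the 2-fluorophenyl member's backwards.

Between B3LYP/def2-SVP and B3LYP-D3(BJ)/def2-SVP the shifts in reaction energy are -10.4 kcal/mol for the 2-fluorophenyl member, -10.0 kcal/mol for the pentafluorophenyl member; that takes the difference from +1.7 kcal/mol to +2.1 kcal/mol: a change of 0.4 kcal/mol.

For 1,143 counted pairs from 638 reactions of the class, the median shift of a reaction energy is 10.1 kcal/mol in size, the median change of a difference 0.8 kcal/mol; eight in ten differences change by 1.9 kcal/mol or less; for the 887 pairs that can be ranked at B3LYP/def2-SVP, the ranking at B3LYP-D3(BJ)/def2-SVP is the same in 799, reversed in 6 and too close to call in 82; the pairs counted for the class include this pair.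

Given a further pair from this class, take the difference as it stands at B3LYP/def2-SVP and use that value at B3LYP-D3(BJ)/def2-SVP: eight pairs out of ten stay within 1.9 kcal/mol; in 799 of the 887 ranked pairs the lower member stays the same; a difference changes by 0.8 kcal/mol in the median, a reaction energy on its own shifts by 10.1 kcal/mol: at least twice as much; whether either level is right in itself, these counts do not say.

In this pair the difference changes by 0.4 kcal/mol, within the rule's 1.9 kcal/mol; and the 2-fluorophenyl member keeps the lower reaction energy from B3LYP/def2-SVP to B3LYP-D3(BJ)/def2-SVP.

How often such an estimate holds was counted on some computed cases of the class; for further cases it may hold less often.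

On the same geometries the more reliable ωB97M-V/def2-TZVP gives reaction energies of -51.8 kcal/mol for the 2-fluorophenyl member and -49.0 kcal/mol for the pentafluorophenyl member.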